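`O=[C:3]=[CH:1]Cl.Fc1cc(F)cc([CH:6]=[O:9])c1>>O=[C:3]1[C@@H:1](Cl)[C@@H:6](c2cc(F)cc(F)c2)[O:9]1`

`O=[C:3]=[CH:1]Cl.C1CC([CH:6]=[O:9])C1>>O=[C:3]1[C@H:1](Cl)[C@H:6](C2CCC2)[O:9]1`

The two reactions shown share their class: either one, taken from left to right as drawn, is a [2+2] cycloaddition of a ketene with a carbonyl compound to a beta-lactone.

One group is swapped between the two reactions: the group on C6, a 3,5-difluorophenyl ring in the 3,5-difluorophenyl member and a cyclobutyl ring in the cyclobutyl member. On the left-hand side of each member stand two molecules. One is the ketene, with the carbonyl carbon C3 double-bonded to C1, and C1 bearing a chlorine and a hydrogen. The other is an aldehyde, with C6 double-bonded to O9. On the right-hand side stands one molecule, a four-membered ring of C1, C3, O9 and C6, with a carbonyl oxygen outside the ring on C3. In both members C1-C6 forms and C3-O9 forms. No atom leaves; C1-C3 drops to a single bond, and C6-O9 drops to a single bond. C1 and C6 are drawn with a defined configuration in the ring. The changed group stands directly on C6, one of the atoms whose bonds change: on the aldehyde carbon at the left, on the ring carbon at the right, where C1 and O9 are its neighbours. The rest of the group, the two fluorines of the 3,5-difluorophenyl ring among it, lies further off.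

Only the level changes; the reaction energies stay electronic and in the gas phase; lower means further towards the negative; at 1.0 kcal/mol or less apart, two reaction energies are too close to call; either member's reaction energy is a difference between the separate, relaxed molecules of the two sides: right-hand side less left-hand side; the structures of reactants and products were optimised once, at B3LYP-D3(BJ)/def2-SVP, and both levels use them.

At B3LYP-D3(BJ)/def2-SVP, -33.3 kcal/mol is computed as the reaction energy of the 3,5-difluorophenyl member, -39.4 kcal/mol as that of the cyclobutyl member: a difference of 6.1 kcal/mol, and the cyclobutyl member lies lower.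

At B3LYP-D3(BJ)/def2-TZVP the 3,5-difluorophenyl member shows a reaction energy of -27.5 kcal/mol, the cyclobutyl member one of -32.5 kcal/mol: the cyclobutyl member is lower in reaction energy by 5.0 kcal/mol.

The difference, the cyclobutyl member's reaction energy less the 3,5-difluorophenyl member's, is itself a reaction energy: that of a formal exchange, the cyclobutyl member's reaction run forwards and the 3,5-difluorophenyl member's run backwards.

The step from B3LYP-D3(BJ)/def2-SVP to B3LYP-D3(BJ)/def2-TZVP changes the reaction energy of the 3,5-difluorophenyl member by +5.8 kcal/mol and that of the cyclobutyl member by +6.9 kcal/mol: the difference goes from -6.1 kcal/mol to -5.0 kcal/mol, a change of 1.1 kcal/mol.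

Within the class (461 counted pairs from 357 reactions), a reaction energy shifts by 6.2 kcal/mol in the median, a difference by 0.4 kcal/mol (sizes only); eight in ten differences change by 1.1 kcal/mol at most; ranking is possible at B3LYP-D3(BJ)/def2-SVP for 393 pairs: at B3LYP-D3(BJ)/def2-TZVP the ranking comes out the same in 382, opposite in none, too close to call in 11; this pair was itself counted.

For a pair of the class that was not counted, take the difference as it stands at B3LYP-D3(BJ)/def2-SVP and use that value at B3LYP-D3(BJ)/def2-TZVP: eight pairs out of ten stay within 1.1 kcal/mol; of the 393 ranked pairs the ranking survives in 382; single reaction energies are shifted at least twice as much, 6.2 kcal/mol against 0.4 kcal/mol in the median; the accuracy of either level is not what these counts test.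

Carried over unchanged, this pair's difference would be off by 1.1 kcal/mol, within the 1.1 kcal/mol allowed; and the cyclobutyl member keeps the lower reaction energy from B3LYP-D3(BJ)/def2-SVP to B3LYP-D3(BJ)/def2-TZVP.

How often such an estimate holds was counted on some computed cases of the class; for further cases it may hold less often.

B3LYP-D3(BJ)/def2-TZVP puts the reaction energies too high: on the same geometries ωB97M-V/def2-TZVP gives -34.8 kcal/mol for the 3,5-difluorophenyl member and -39.3 kcal/mol for the cyclobutyl member.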